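`O=[C:4]1O[C:1]1(O)[CH2:3][O:6]O`

Start with the ring of four reacting atoms at the saddle point, C1, C3, O6 and C4, and with the reaction that holds them: `O=[C:4]1O[C:1]1(O)[CH2:3][O:6]O>>O=[C:4](O[C:1](O)=[CH2:3])[O:6]O`. In this step a carbon-oxygen bond forms, a carbon-carbon bond breaks, a carbon-oxygen bond breaks and a carbon-carbon single bond becomes a double bond; the steps of its class, steps that start from one molecule, taken from two public data sets and computed anew, all share this pattern of bonds between the same elements. Of a structure only the changing bonds, and which of them have an atom in common, decide on membership; 10 non-hydrogen atoms is the largest member's size.

What is the reactant? You have a three-membered ring of C1, C4 and one unlabelled oxygen. The ring is a cyclic ester, with C4 as its carbonyl carbon. C1 is the other ring carbon, and it carries a hydroxyl group and the methylene carbon C3. C3 carries two hydrogens and O6. O6 in turn carries a second oxygen with its hydrogen, so the side chain ends in a hydroperoxide group.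

Which bonds change? Look across the ring of reacting atoms from O6 to C4: these two atoms are unbonded in the reactant, and C4-O6 forms. C3-O6 breaks in the same step, so O6 has a new carbon partner. C1-C4 breaks, and this opens the three-membered ring. C1-C3 rises to a double bond.

And what do you get? You get an open chain with no ring in it. C4 now bears its carbonyl oxygen, the former ring oxygen and O6. C1 bears the hydroxyl group, that same former ring oxygen and a double bond to the methylene end C3.

Measured from the minimum at the reactant end of the path, the two barriers share one level, B3LYP-D3(BJ)/def2-SVP, which also gave geometries and harmonic frequencies; the gas counts as ideal, 1 atm, 298.15 K; in this class one molecule passes through the saddle point. To the electronic barrier are added the changes in zero-point energy and thermal enthalpy and the entropy term, which is minus the temperature times the change in entropy. The electronic barrier of this step, 63.4 kcal/mol, becomes 61.8 kcal/mol in free energy: the correction amounts to -1.6 kcal/mol. Counted over 325 of the class's steps, the correction has a median of -2.8 kcal/mol; the middle four fifths reach from -4.6 kcal/mol to -1.5 kcal/mol; the step told here lies inside that range. Taking 2.8 kcal/mol off the electronic barrier of each of these steps gave the one in free energy to within 1.8 kcal/mol in at least four cases in five: the margin to keep. Applied here the rule yields 60.6 kcal/mol, the calculation 61.8 kcal/mol; that leaves 1.2 kcal/mol, which is inside the margin.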